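For `F[C:9](=[CH2:1])[CH:2]=[O:3].CCO[CH:4]=[CH2:6]>>CCO[C@@H:4]1[CH2:1][C:9](F)=[CH:2][O:3][CH2:6]1`, how high is the barrier, and how far does it differ from one setting to another?

Start with the bonds. C1-C4 forms and O3-C6 forms: those are the two new single bonds of the step, and no bond breaks outright. Now look at where they are made. C1 is the methylene end of the carbon-carbon double bond in the fluoro aldehyde, and O3 is its carbonyl oxygen, so the new bonds stand at the two ends of the four-atom chain C1, C9, C2, O3. In the vinyl ether the two atoms that take them are C4, which carries the ethoxy group, and C6, the methylene end. Note the pairing: C1 bonds to the ethoxy-bearing carbon, and O3 bonds to the methylene end.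

Next, count the double bonds. The reactants as drawn have three of them, C1-C9, C2-O3 and C4-C6, and the product has one, C9-C2. Hence C1-C9 drops to a single bond, C2-O3 drops to a single bond, C4-C6 drops to a single bond, and C9-C2 rises to a double bond.

The substituents stay where they were. The fluorine remains on C9 and so ends up on the new double bond, whose other carbon, C2, keeps its hydrogen and carries O3. C1 and C6 each keep two hydrogens and become ring methylene groups. C4 now bears hydrogen, the ethoxy group, C1 and C6, four different substituents, so it is a stereocentre in the product. Walk around the ring as drawn in the product: C4, C1, C9, C2, O3, C6 and back to C4, six atoms, one of them oxygen.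

All of this belongs to one step. At its saddle point the six reacting atoms form a ring, and the transition state is endo.

Energies are electronic, at B3LYP-D3(BJ)/def2-SVP; the barrier is counted from the complex of the two partners; each number in a solvent rests on single points at the gas-phase geometries and is set against the gas phase; 0.5 kcal/mol or less counts as about the same. The calculation gives this step a barrier of 31.3 kcal/mol in the gas phase. With the conductor-like model, acetonitrile lowers the barrier by 0.6 kcal/mol; toluene lowers it by 0.3 kcal/mol: the second counts as about the same as in the gas phase. With SMD, acetonitrile lowers the barrier by 1.0 kcal/mol; toluene lowers it by 0.4 kcal/mol: the second counts as about the same as in the gas phase. The conductor-like model and SMD lie within 0.5 kcal/mol of each other in the barrier, for each solvent. Charges are IAO charges. The labelled atoms are C1, C9, C2 and O3 of the fluoro aldehyde and C4 and C6 of the vinyl ether, and at them C1-C4 forms, O3-C6 forms, C9-C2 rises to a double bond, C1-C9 drops to a single bond, C2-O3 drops to a single bond and C4-C6 drops to a single bond. At the transition state the labelled atoms bear 0.37 e less charge, signs aside, than at the reactant end of the path. Take 100 steps computed alike whose labelled atoms bear over 0.10 e less charge, signs aside, at the transition state: acetonitrile in the conductor-like model lowers the barrier in 31 of them, leaves it about the same in 36 and raises it in 33; this step is among the 31 with the lower barrier; in SMD acetonitrile lowers this step's barrier.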